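`Fc1ccccc1[C:9]#[N+:4][S-:5].CS[CH:6]=[CH2:7]`

Take the two bonds you have to make in this case, C9-C7 and S5-C6; no bond is drawn as cut outright. Here is the reaction as drawn, with the reacting atoms numbered: `Fc1ccccc1[C:9]#[N+:4][S-:5].CS[CH:6]=[CH2:7]>>CS[C@H:6]1[S:5][N:4]=[C:9](c2ccccc2F)[CH2:7]1`. As drawn, from left to right, this step is a 1,3-dipolar cycloaddition of a nitrile sulfide to an alkene.

Start on the left, where `Fc1ccccc1[C:9]#[N+:4][S-:5]` stands. Read along its chain and you meet a ring carbon, then C9, then N4, then S5. C9 is triple bonded to N4, N4 carries a formal plus charge, and S5 carries a formal minus charge. The fluorine stands on the benzene ring, next to the ring carbon that bears C9. Its partner is `[CH2:7]=[CH:6]SC`. There C6 and C7 are joined by a double bond; C6 carries the methylthio group, and C7 is a methylene end.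

Now go to the right-hand side, `CS[C@@H:6]1[CH2:7][C:9](c2ccccc2F)=[N:4][S:5]1`. It holds a five-membered ring. Walk round that ring and you pass S5, N4, C9, C7 and C6, and then you are back at S5. C9-C7 closes one side of it and S5-C6 closes the other. C7-C6 drops to a single bond. C9-N4 is drawn triple on the left and double on the right. The fluorophenyl ring stays on C9, and the methylthio group stays on C6.

Two things are open for you, and we take each of them when the path reaches it. You need the conventions for what comes: the level is B3LYP-D3(BJ)/def2-SVP in the gas phase and the energies are given in electronic energy, unless something else is named; a barrier is counted from the complex of the two partners. By bond order is meant the Wiberg bond order in the IAO basis, by charge the IAO charge.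

Put your eye on C9-C7 and on S5-C6: at 24% of the stretch of the path in which the bonds change the electronic energy at B3LYP-D3(BJ)/def2-SVP in the gas phase is 11.6 kcal/mol above the complex of the two partners, with C9-C7 at 2.21 Å (bond order 0.28), S5-C6 at 2.99 Å (0.17).

Where does the transition state lie? The transition state comes at 27% of the stretch of the path in which the bonds change. Judged by how far the bond changes have come, the transition state is early.

How high is that saddle point? For this climb the calculation gives a barrier in electronic energy above the complex of the two partners at B3LYP-D3(BJ)/def2-SVP in the gas phase that comes to 11.8 kcal/mol. Beside it stands a barrier in electronic energy above the complex of the two partners at ωB97M-V/def2-TZVP//B3LYP-D3(BJ)/def2-SVP in the gas phase that comes to 15.9 kcal/mol.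

Do C9-C7 and S5-C6 change together, or one after the other? Along the path C9-C7 changes before S5-C6. C9-C7 reaches half of its change at 35% of the stretch of the path in which the bonds change, and S5-C6 reaches half of its change at 52% of that stretch. The path has a single stage.

Look once more at C9 and C7, and at S5 and C6: at 76% of the stretch of the path in which the bonds change the electronic energy at B3LYP-D3(BJ)/def2-SVP in the gas phase is 13.9 kcal/mol below the complex of the two partners, with C9-C7 at 1.55 Å (bond order 0.95), S5-C6 at 2.42 Å (0.67). The point at 76% of that stretch is not the path's end: its energy stands 23.4 kcal/mol above the minimum at the product end of the path. The calculation gives a -37.3 kcal/mol reaction energy in electronic energy between the minima at the two ends of the path at B3LYP-D3(BJ)/def2-SVP in the gas phase. With the geometries unchanged, a better level, ωB97M-V/def2-TZVP, gives this step a reaction energy of -46.6 kcal/mol.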